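`[H]/N=[C:3](\C)[CH2:9][C@@H:1](N)[OH:5]`

Which bonds change when this molecule splits into two smaller ones, and how should I read the barrier of that step?

Start with the drawing, where the methylene carbon C9 stands between two carbons that each carry nitrogen: `[H]/N=[C:3](\C)[CH2:9][C@@H:1](N)[OH:5]>>N[CH:1]=[CH2:9].[H]/N=[C:3](\C)[OH:5]`. The steps classed with this one are steps that start from one molecule, taken from two public data sets and computed anew; they share one pattern of bonds with it: a carbon-oxygen bond forms, a carbon-carbon bond breaks, a carbon-oxygen bond breaks and a carbon-carbon single bond becomes a double bond. Of a structure only the changing bonds, and which of them have an atom in common, decide on membership; 10 non-hydrogen atoms is the largest member's size.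

On the left stands one open chain. C3 carries a methyl group and a double bond to an imine nitrogen, and that nitrogen bears one hydrogen. C9 is joined to C3 on one side and to C1 on the other. C1 is a stereocentre: it bears one hydrogen, an amino group and the hydroxyl oxygen O5. Three bonds separate O5 from C3 along the chain.

In this step C1-O5 breaks and the new bond C3-O5 forms, so the hydroxyl group passes from C1 to C3. C9-C3 breaks as well, and the chain comes apart between those two carbons. C1-C9 rises to a double bond. At the saddle point, C1, C9, C3 and O5 form a ring of four atoms.

Two molecules result. In `[CH2:9]=[CH:1]N` the new double bond joins C1, which keeps its amino group, to a methylene end at C9. In `[H]/N=[C:3](\C)[OH:5]` C3 now bears the hydroxyl group beside its methyl group and imine nitrogen.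

The two barriers are taken from the minimum at the reactant end of the path; one level serves throughout, B3LYP-D3(BJ)/def2-SVP, for geometries and harmonic frequencies too; free energies are for an ideal gas at 1 atm, 298.15 K; in this class one molecule passes through the saddle point. Zero-point energy, thermal enthalpy and entropy all change on the way up; the first two changes, and minus the temperature times the third, make the electronic barrier a free energy of activation. For this step the calculation gives 68.6 kcal/mol in electronic energy and 66.1 kcal/mol in free energy: its correction is -2.5 kcal/mol. 325 steps counted for the class: a median correction of -2.8 kcal/mol, four in five between -4.6 kcal/mol and -1.5 kcal/mol; this step's correction lies inside that range. The rule to carry over: electronic barrier less 2.8 kcal/mol gives the barrier in free energy, within 1.8 kcal/mol for at least four in five counted steps. What the median correction gives here, 65.8 kcal/mol, misses the computed 66.1 kcal/mol by 0.3 kcal/mol: inside the margin.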